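`C[Si](C)(C)O[C:1]1=[CH:3][CH2:9][O:5][S@@:4](=O)[CH2:6]1`

A: The trimethylsiloxy group sits on C1, an alkene carbon joined by its double bond to C3. Beside C1 stands the methylene C6, which carries the sulfur S4, and beyond C3 lies the methylene C9, which carries the oxygen O5. S4 and O5 are bonded to each other, which closes a six-membered ring, and S4 bears a further oxygen.

B: Write the step out.

A: Drawn in full, the step is `C[Si](C)(C)O[C:1]1=[CH:3][CH2:9][O:5][S@@:4](=O)[CH2:6]1>>C[Si](C)(C)O[C:1]([CH:3]=[CH2:9])=[CH2:6].O=[S:4]=[O:5]`.

B: What changes in the bonds?

A: C6-S4 breaks and C9-O5 breaks. C1-C3 drops to a single bond, while C6-C1 and C3-C9 each rise to a double bond, and O5-S4 rises to a double bond too.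

A: The step drawn here, read from left to right, is a retro-hetero-Diels-Alder loss of sulfur dioxide from a sultine to a diene.

B: What would one expect for the climb, from the structures alone?

A: The forecaster reasoned that the siloxy group should donate only mildly into the emerging diene. The forecaster judged the ring fragile, and it expected a barrier below that of a carbon-carbon cycloreversion.

B: And the energy of the products?

A: The forecaster expected the fragmentation to be mildly uphill in electronic energy. It reasoned that the conjugated diene and the strong double bonds of sulfur dioxide should largely repay the two lost sigma bonds. It thought the carbon-sulfur bond of the ring weak.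

B: So how high is the climb?

A: Barriers are counted from the reactant at its lowest located minimum; unless something else is named they are given in electronic energy, in the gas phase, at ωB97M-V/def2-TZVP//B3LYP-D3(BJ)/def2-SVP. The calculation gives a barrier in electronic energy above the reactant at its lowest located minimum at ωB97M-V/def2-TZVP//B3LYP-D3(BJ)/def2-SVP in the gas phase that comes to 18.4 kcal/mol. The blind forecast of 22.0 kcal/mol for the barrier in electronic energy above the reactant at its lowest located minimum at ωB97M-V/def2-TZVP//B3LYP-D3(BJ)/def2-SVP in the gas phase came out 3.6 kcal/mol too high.

B: What does the minimum at the reactant end of the path give as a zero?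

A: Counted from there, the saddle point has a barrier in electronic energy above the minimum at the reactant end of the path at ωB97M-V/def2-TZVP//B3LYP-D3(BJ)/def2-SVP in the gas phase that comes to 18.4 kcal/mol.

B: How does the climb move with the level, on the same structures?

A: Keeping the structures of the saddle point and of the minima on both sides as B3LYP-D3(BJ)/def2-SVP gave them, the barrier in electronic energy above the reactant at its lowest located minimum in the gas phase is 14.4 kcal/mol at B3LYP-D3(BJ)/def2-SVP, 14.0 kcal/mol at B3LYP-D3(BJ)/6-31G(d), 20.7 kcal/mol at M06-2X/6-311+G(d,p), 18.4 kcal/mol at ωB97X-D/6-311+G(d,p) and 18.4 kcal/mol at ωB97M-V/def2-TZVP.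

B: And each shift against the level of the geometry?

A: In turn, going from B3LYP-D3(BJ)/def2-SVP to B3LYP-D3(BJ)/6-31G(d)//B3LYP-D3(BJ)/def2-SVP, in electronic energy in the gas phase, moves the barrier, counted from the reactant at its lowest located minimum, by 0.4 kcal/mol, which counts as about the same. Next, going from B3LYP-D3(BJ)/def2-SVP to ωB97X-D/6-311+G(d,p)//B3LYP-D3(BJ)/def2-SVP, in electronic energy in the gas phase, raises the barrier, counted from the reactant at its lowest located minimum, by 4.0 kcal/mol. Then, going from B3LYP-D3(BJ)/def2-SVP to M06-2X/6-311+G(d,p)//B3LYP-D3(BJ)/def2-SVP, in electronic energy in the gas phase, raises the barrier, counted from the reactant at its lowest located minimum, by 6.3 kcal/mol.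

B: Where does the step lead?

A: The path ends with a 5.1 kcal/mol reaction energy in electronic energy between the minima at the two ends of the path at ωB97M-V/def2-TZVP//B3LYP-D3(BJ)/def2-SVP in the gas phase. The structures' own level gives a 5.0 kcal/mol reaction energy in electronic energy between the minima at the two ends of the path at B3LYP-D3(BJ)/def2-SVP in the gas phase. The fragments show an 8.6 kcal/mol reaction energy in electronic energy between the separate, relaxed molecules of the two sides at ωB97M-V/def2-TZVP//B3LYP-D3(BJ)/def2-SVP in the gas phase. The blind forecast of 7.0 kcal/mol for the reaction energy in electronic energy between the separate, relaxed molecules of the two sides at ωB97M-V/def2-TZVP//B3LYP-D3(BJ)/def2-SVP in the gas phase came out 1.6 kcal/mol too low, which counts as a hit.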